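`CC(C)OC[C:6]#[CH:1].C[BH:9]C`

Which bonds have to be made and broken between C6, C1, B9 and H9 in `CC(C)OC[C:6]#[CH:1].C[BH:9]C>>CC(C)OC[C:6](=[CH2:1])[B:9](C)C`?

The step drawn here, read from left to right, is a hydroboration of an alkyne by a free monomeric borane, boron and hydrogen adding to one side over four centres.

Two bonds are new on the product side, C6-B9 and C1-H9, and one is gone, B9-H9. The triple bond C6-C1 of the left side stands as a double bond on the right.

What are the two molecules on the left? The alkyne `[CH:1]#[C:6]COC(C)C` ends in C1, which carries one hydrogen. Its other alkyne carbon, C6, carries a methylene group, and that methylene is joined through the ether oxygen to an isopropyl group. The borane `C[BH:9]C` has a boron atom, B9, bearing two methyl groups and the hydrogen H9.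

What stands on the right? The one product, `[CH2:1]=[C:6](COC(C)C)[B:9](C)C`, is an alkenyl borane. C1 is a methylene end, carrying its original hydrogen and the former H9. C6 carries the boron and the methylene of the ether arm. B9 has three carbon neighbours, C6 and two methyl carbons, and no hydrogen.

One set of geometries, optimised at B3LYP-D3(BJ)/def2-SVP, serves both levels; the comparison is of electronic energies in the gas phase; each reaction energy is taken between the separate, relaxed molecules of the two sides.

At B3LYP-D3(BJ)/def2-SVP this step's reaction energy is -55.0 kcal/mol; at ωB97M-V/def2-TZVP it is -51.1 kcal/mol: the reaction energy shifts by +3.9 kcal/mol.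

Within the class, over 104 counted steps, the median shift is +3.6 kcal/mol, with eight of ten between +2.8 kcal/mol and +4.4 kcal/mol; this step is among those counted and lies inside that span.

Given a further step of the class, the reaction energy at ωB97M-V/def2-TZVP is estimated as the one at B3LYP-D3(BJ)/def2-SVP plus 3.6 kcal/mol, allowing 0.8 kcal/mol (how far the span above reaches from its median); the margin tells how well the one level can stand in for the other in this class, not how accurate either is.

This step by the rule: -55.0 kcal/mol plus 3.6 kcal/mol comes to -51.4 kcal/mol; at ωB97M-V/def2-TZVP the calculation gives -51.1 kcal/mol; the difference, 0.3 kcal/mol, is inside the margin.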